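In `C[C:3](=O)[O:8][CH2:6][O:1]O` the carbonyl carbon C3 bears a methyl group, a doubly bonded oxygen and the ester oxygen O8. O8 is joined to the methylene carbon C6, and C6 in turn carries O1, the inner oxygen of a hydroperoxy group whose outer oxygen holds the hydrogen. The labelled reaction is `C[C:3](=O)[O:8][CH2:6][O:1]O>>[O:8]=[CH2:6].C[C:3](=O)[O:1]O`. Read from the drawn structures, C3-O1 forms, C3-O8 breaks and C6-O1 breaks. The methylene carbon leaves with O8 as `[CH2:6]=[O:8]`, and the acetyl group ends on O1 as `C[C:3](=O)[O:1]O`. The reacting atoms C3, O8, C6 and O1 make up a ring of four atoms at the transition state.

From the structures alone a forecaster reasoned as follows. The forecaster thought that O1, with another oxygen as its neighbour, should be a good nucleophile toward the ester carbonyl carbon. It reasoned that the addition of O1 to C3 would therefore be the leading motion, and that C3-O8 would loosen only once O1 was attached. The forecaster pictured no stable intermediate, but it expected a stage of bond making and then a stage given to the two cleavages. The forecaster judged that the small ring would give poor orbital alignment, and it assumed that products about level with the reactant would offer no driving force to ease the climb. With formation advanced and cleavage beginning, the saddle point was expected to sit midway along the overall coordinate.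

Two conventions are needed for following the path. On energies, barriers are counted from the minimum at the reactant end of the path; unless something else is named they are given in electronic energy, in the gas phase, at B3LYP-D3(BJ)/def2-SVP. On the electronic descriptors, the bond orders are of Wiberg's kind, in the IAO basis and the charges are IAO charges.

At the reactant end of the stretch, the thing to look at is the separation between O1 and the carbonyl carbon, set beside the two bonds that are to be cleaved: at 1% of the stretch of the path in which the bonds change the electronic energy at B3LYP-D3(BJ)/def2-SVP in the gas phase is 12.9 kcal/mol above the minimum at the reactant end of the path, with C3-O1 at 2.54 Å (bond order 0.01), C3-O8 at 1.37 Å (1.01), C6-O1 at 1.40 Å (0.99).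

What to look at next is the same three contacts on the product side of the ring, where the acetyl group stands between its two oxygen partners and the methylene carbon between its own. In the calculation, at 74% of that stretch the energy is 52.1 kcal/mol, with C3-O1 at 1.63 Å (bond order 0.65), C3-O8 at 2.04 Å (0.20), C6-O1 at 1.89 Å (0.32).

Where does the saddle point lie between these two positions? By the computed path, the transition state lies at 67% of the stretch of the path in which the bonds change. The three bonds can each be located by their midpoints: C3-O8 reaches half of its change at 54% of that stretch, C6-O1 reaches half of its change at 65% of that stretch, and C3-O1 reaches half of its change at 67% of that stretch. For the pair of bonds at the carbonyl carbon, C3-O8 is further along than C3-O1 at the transition state.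

Now the sequence along the whole path. The blind forecast that C3-O1 would change before C3-O8 along the path has the numbers leaning against it: they put C3-O8 ahead, though not by enough on every measure for a firm call. As to the number of stages, the forecast that the path would run in two stages does not hold: the path has a single stage. The forecast that the transition state would be central holds: judged by how far the bond changes have come, the transition state is central.

There remains the height of the saddle point. The optimised path has a barrier of 54.5 kcal/mol in electronic energy above the minimum at the reactant end of the path at B3LYP-D3(BJ)/def2-SVP in the gas phase. A single-point evaluation on the same geometries yields a barrier of 54.8 kcal/mol in electronic energy above the minimum at the reactant end of the path at ωB97M-V/def2-TZVP//B3LYP-D3(BJ)/def2-SVP in the gas phase. Concerning this height, the blind forecast of 38.0 kcal/mol for the barrier in electronic energy above the minimum at the reactant end of the path at B3LYP-D3(BJ)/def2-SVP in the gas phase was 16.5 kcal/mol too low.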